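`C[C@H:8]1[C:3](c2ccc(Br)cc2)=[CH:9][CH2:7][S:4]1(=O)=O`

Start with what sits on the ring. The ring has five members. S4 carries two oxygens and sits between C8 and C7. C8 carries a methyl group and stands next to C3, which bears a bromophenyl ring. C3 is double-bonded to C9, and C9 is bonded to C7, a plain methylene. The step as drawn is `C[C@H:8]1[C:3](c2ccc(Br)cc2)=[CH:9][CH2:7][S:4]1(=O)=O>>C/[CH:8]=[C:3](\c1ccc(Br)cc1)[CH:9]=[CH2:7].O=[S:4]=O`. As drawn, from left to right, this step is a cheletropic loss of sulfur dioxide from a 3-sulfolene to a diene.

Two bonds break, C8-S4 and C7-S4. C3-C9 drops to a single bond, while C8-C3 rises to a double bond, and so does C9-C7.

From these structures the forecaster reasoned that six electrons would move in a cycle, so the step should pass through a single transition state with no intermediate. It expected C8-S4 to loosen first, in the mistaken belief that the methyl group and the aryl ring on C3 should both stabilise the electron density building up at C8; a methyl group is a donor, and charge at C8 cannot spread into that ring. On that mistaken view C7 would have no such help, so C7-S4 should break later in the same motion; in fact charge at C7 can reach the aryl ring through the C3-C9 double bond. The forecaster thought the loss of sulfur dioxide would cost energy, and it expected the methyl and aryl groups to lower the barrier only somewhat from that of the bare ring. The forecaster reasoned that an uphill step should move the transition state toward the product side, and that forming double bonds should keep it from being very late. It concluded that the transition state would be central.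

Now to the calculation: energies are given in electronic energy at B3LYP-D3(BJ)/def2-SVP in the gas phase, unless something else is named, and a barrier is counted from the minimum at the reactant end of the path. Bond orders are Wiberg bond orders in the IAO basis.

Take the two bonds at sulfur, C8-S4 and C7-S4: 24% into the stretch of the path in which the bonds change, the electronic energy at B3LYP-D3(BJ)/def2-SVP in the gas phase stands at 12.1 kcal/mol above the minimum at the reactant end of the path; C8-S4 is 1.96 Å long (bond order 0.64), C7-S4 is 2.00 Å long (0.63).

Where on this stretch does the transition state lie? The transition state comes at 51% of the stretch of the path in which the bonds change. The blind forecast that the transition state would be central holds: judged by how far the bond changes have come, the transition state is central. On the shape of the path, the forecast that the path would run in one stage holds: the path has a single stage.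

The path carries a barrier in electronic energy above the minimum at the reactant end of the path at B3LYP-D3(BJ)/def2-SVP in the gas phase that comes to 20.2 kcal/mol. Beside it stands a barrier in electronic energy above the minimum at the reactant end of the path at ωB97M-V/def2-TZVP//B3LYP-D3(BJ)/def2-SVP in the gas phase that comes to 32.7 kcal/mol. The blind forecast of 34.0 kcal/mol for the barrier in electronic energy above the minimum at the reactant end of the path at B3LYP-D3(BJ)/def2-SVP in the gas phase was 13.8 kcal/mol too high.

Do C8-S4 and C7-S4 change together or one after the other? The blind forecast that C8-S4 would change before C7-S4 along the path has the numbers leaning against it: they put C7-S4 ahead, though not by enough on every measure for a firm call. C8-S4 is half changed at 52% of the stretch of the path in which the bonds change, and C7-S4 is half changed at 46% of that stretch.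

Look once more at C8-S4 and C7-S4 on the other side of the transition state: 98% into the stretch of the path in which the bonds change, the electronic energy at B3LYP-D3(BJ)/def2-SVP in the gas phase stands at 8.9 kcal/mol above the minimum at the reactant end of the path; C8-S4 is 2.68 Å long (bond order 0.09), C7-S4 is 2.96 Å long (0.04). The point at 98% of that stretch is not the path's end: its energy stands 6.4 kcal/mol above the minimum at the product end of the path. The calculation gives a reaction energy of 2.5 kcal/mol in electronic energy between the minima at the two ends of the path at B3LYP-D3(BJ)/def2-SVP in the gas phase. On the same geometries the more reliable ωB97M-V/def2-TZVP gives this step a reaction energy of +14.9 kcal/mol.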